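Study notes on a fork in a cycloaddition, starting from the drawings. The nitrile ylide `[CH:7]#[N+:8][CH2-:1]` is a three-atom chain. C7 carries one hydrogen and sits at the nitrile end, N8 carries the formal positive charge, and C1 is a methylene end with the formal negative charge. The alkene `FC(F)[C:6]1=[CH:9]CCCC1` is a six-membered ring with one double bond. C6 bears the difluoromethyl group and a ring methylene, while C9 bears a hydrogen and the other ring methylene.

Which end of the ylide goes to which end of the alkene? Two pairings exist, and two bonds form on each. Path 1 is drawn as `[CH:7]#[N+:8][CH2-:1].FC(F)[C:6]1=[CH:9]CCCC1>>FC(F)[C@:6]12CCCC[C@H:9]1[CH2:1][N:8]=[CH:7]2`. Here C7-C6 forms and C1-C9 forms. Path 2 is drawn as `[CH:7]#[N+:8][CH2-:1].FC(F)[C:6]1=[CH:9]CCCC1>>FC(F)[C@@:6]12CCCC[C@@H:9]1[CH:7]=[N:8][CH2:1]2`. Here C7-C9 forms and C1-C6 forms. On either path C6-C9 drops to a single bond and C7-N8 drops from a triple to a double bond. Each product has the six-membered ring fused to a new five-membered ring that holds the nitrogen, and that nitrogen ends up in an imine. C6 becomes a quaternary centre with four carbon neighbours, and C9 keeps its hydrogen. The path 1 product has C7 bonded to the carbon with the difluoromethyl group, and the path 2 product has C1 bonded there.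

The forecaster reasoned that the occupied orbital of the ylide would carry its largest lobe on C1, which is probably mistaken, as that lobe is usually placed on the nitrile carbon C7. It reasoned that the difluoromethyl group would pull the empty orbital of the alkene down and put the larger lobe on C9. From these premises, the forecaster argued that the best overlap would pair C1 with C9 and C7 with C6. The forecaster thought that the slender nitrile end C7 would reach the substituted carbon C6 at small cost. It argued that the broader methylene end C1 would have to squeeze past the difluoromethyl group to reach C6. The forecaster expected that path 1 would have the lower barrier.

The level is ωB97M-V/def2-TZVP//B3LYP-D3(BJ)/def2-SVP in the gas phase, the energies are given in electronic energy and a barrier is counted from the separated molecules, unless something else is named. As for the two barriers, the blind forecast that path 1 would have the lower barrier does not hold: the barrier in electronic energy above the separated molecules at ωB97M-V/def2-TZVP//B3LYP-D3(BJ)/def2-SVP in the gas phase on path 2, 10.3 kcal/mol, and that on path 1, 10.4 kcal/mol, are about the same.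

Where does each path stand at its saddle point? Charges are IAO charges and bond orders are Wiberg bond orders in the IAO basis, at B3LYP-D3(BJ)/def2-SVP. C7-C6 has covered 26% of the way to its product bond order at the transition state of path 1, and C1-C9 has covered 26% of the way to its product bond order. At the transition state of path 1, C1-C9 and C7-C6 are about equally far along. Now the other pairing: C7-C9 has covered 28% of the way to its product bond order at the transition state of path 2, and C1-C6 has covered 25% of the way to its product bond order. C7-C9 and C1-C6 are about equally far along at the transition state of path 2. Placing both saddle points on their paths, the transition state is early in both paths.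

Back to the energies, with the two barriers side by side: the barrier in electronic energy above the separated molecules at ωB97M-V/def2-TZVP//B3LYP-D3(BJ)/def2-SVP in the gas phase of path 1 and that of path 2 lie 0.1 kcal/mol apart, which counts as about the same. Path 2 and path 1 lie too close to name a winner.

What do the two saddle points look like in their charges? For the methylene end, the charge on C1 at the transition state of path 2, -0.22 e, and that at the transition state of path 1, -0.24 e, are about the same. The nitrile end has -0.09 e on C7 at the transition state of path 1, and on the other pairing -0.11 e on C7 at the transition state of path 2. Path 1 puts -0.04 e on C6 at the transition state of path 1 and -0.17 e on C9 on the alkene carbons. Path 2 puts -0.08 e on C6 at the transition state of path 2 and -0.13 e on C9 on the same two carbons.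

Worth keeping for later, the pair from the geometry method alone: the barrier in electronic energy above the separated molecules at B3LYP-D3(BJ)/def2-SVP in the gas phase on path 2, 6.9 kcal/mol, and that on path 1, 7.1 kcal/mol, are about the same. Last, the two products: the reaction energy in electronic energy between the separate, relaxed molecules of the two sides at ωB97M-V/def2-TZVP//B3LYP-D3(BJ)/def2-SVP in the gas phase on path 1, -72.6 kcal/mol, is higher than that on path 2, -74.4 kcal/mol.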